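Start with what sits on the reacting atoms in `COC(=O)[C:3]#[N+:9][N-:6]C.CC(=O)OC[C:8]#[C:2]C>>COC(=O)[c:3]1[n:9][n:6](C)[c:2](C)[c:8]1COC(C)=O`. C3 carries a methyl ester and has a triple bond to N9. N9 is bonded to N6, which carries a methyl group. In the other molecule a triple bond joins C2, which bears a methyl group, to C8, which bears an acetoxymethyl group. What has to happen? C3-C8 and N6-C2 must form, and that closes a ring of five atoms.

As drawn, from left to right, this step is a 1,3-dipolar cycloaddition of a nitrile imine to an alkyne.

What should such a pair do? From the structures one would expect the ester on C3 to lower the empty orbital of the dipole. The forecaster reasoned that this dipole would be a good electrophilic partner for the alkyne. It thought that two substituted alkyne carbons would raise the barrier over that of a terminal alkyne. The forecaster judged the dipole high in energy and poorly stabilized, and it guessed the barrier from these points. For the reaction energy the forecaster reasoned that two strong sigma bonds and a delocalized ring of six electrons would outweigh the pi bonds given up. It expected the step to run strongly downhill, with a slight penalty from the adjacent ring substituents.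

So how high is the barrier? Fix the convention: what follows is electronic energy at ωB97M-V/def2-TZVP on geometries from B3LYP-D3(BJ)/def2-SVP in the gas phase wherever nothing else is named, with each barrier counted from the separated molecules. For this step the calculation finds a barrier of 7.5 kcal/mol in electronic energy above the separated molecules at ωB97M-V/def2-TZVP//B3LYP-D3(BJ)/def2-SVP in the gas phase. The blind forecast of 13.0 kcal/mol for the barrier in electronic energy above the separated molecules at ωB97M-V/def2-TZVP//B3LYP-D3(BJ)/def2-SVP in the gas phase came out 5.5 kcal/mol too high.

Now go through the kinds of energy. Zero-point energy is the vibrational energy that a molecule retains in its lowest vibrational state. With that term included, you reach a barrier of 8.3 kcal/mol in electronic energy with zero-point energy above the separated molecules at ωB97M-V/def2-TZVP//B3LYP-D3(BJ)/def2-SVP in the gas phase. Pass on to enthalpy and you meet a barrier of 7.9 kcal/mol in enthalpy above the separated molecules at ωB97M-V/def2-TZVP//B3LYP-D3(BJ)/def2-SVP in the gas phase. What about free energy? Here you read a barrier of 22.0 kcal/mol in free energy (harmonic, 1 atm) above the separated molecules at ωB97M-V/def2-TZVP//B3LYP-D3(BJ)/def2-SVP in the gas phase. What if the low modes get Grimme's treatment? Then the figure is a barrier of 22.5 kcal/mol in free energy (low modes after Grimme, 1 atm) above the separated molecules at ωB97M-V/def2-TZVP//B3LYP-D3(BJ)/def2-SVP in the gas phase. Change the standard state as well and you arrive at a barrier of 20.6 kcal/mol in free energy (low modes after Grimme, 1 M) above the separated molecules at ωB97M-V/def2-TZVP//B3LYP-D3(BJ)/def2-SVP in the gas phase.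

So far every count has started from the separated molecules. Where else can you start? The two partners can sit together as a complex, the minimum at the reactant end of the path. Counted from there, the step costs a barrier of 11.7 kcal/mol in electronic energy above the complex of the two partners at ωB97M-V/def2-TZVP//B3LYP-D3(BJ)/def2-SVP in the gas phase. The matching free energy comes to a barrier of 14.6 kcal/mol in free energy (low modes after Grimme, 1 M) above the complex of the two partners at ωB97M-V/def2-TZVP//B3LYP-D3(BJ)/def2-SVP in the gas phase.

Where does the step lead? The calculation has a -118.3 kcal/mol reaction energy in electronic energy between the separate, relaxed molecules of the two sides at ωB97M-V/def2-TZVP//B3LYP-D3(BJ)/def2-SVP in the gas phase. The blind forecast of -72.0 kcal/mol for the reaction energy in electronic energy between the separate, relaxed molecules of the two sides at ωB97M-V/def2-TZVP//B3LYP-D3(BJ)/def2-SVP in the gas phase came out 46.3 kcal/mol too high. The path has a -112.0 kcal/mol reaction energy in electronic energy between the minima at the two ends of the path at ωB97M-V/def2-TZVP//B3LYP-D3(BJ)/def2-SVP in the gas phase. It also shows a -107.8 kcal/mol reaction energy in electronic energy between the minima at the two ends of the path at B3LYP-D3(BJ)/def2-SVP in the gas phase.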